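`C[C:3](=[CH2:5])[O:4][CH2:1]/[CH:9]=[CH:2]/C#N>>C[C:3]([CH2:5][C@H:2](C#N)[CH:9]=[CH2:1])=[O:4]`

`C[C:3](=[CH2:5])[O:4][CH2:1]/[CH:9]=[CH:2]/Cl>>C[C:3]([CH2:5][C@H:2](Cl)[CH:9]=[CH2:1])=[O:4]`

The two reactions shown share their class: either one, taken from left to right as drawn, is a Claisen-type [3,3]-sigmatropic rearrangement of an allyl vinyl or allyl aryl ether, sulfide or amine.

One group differs between the two structures: the cyano member has a cyano group on C2 where the chloro member has a chlorine atom. On the left-hand side of each reaction stands an open-chain ether, with O4 linking C3 and C1, a double bond between C3 and C5, and another between C9 and C2. On the right-hand side stands a ketone that ends in a vinyl group. The same changes apply to both members. C5-C2 forms and O4-C1 breaks. C3-O4 rises to a double bond, and C1-C9 rises to a double bond. C5-C3 drops to a single bond, and C9-C2 drops to a single bond. The changed group sits directly on C2, an atom whose bonds change, on both sides: on the left-hand side C2 is the alkene carbon at the end of the chain, and on the right-hand side it is the carbon bonded to C5, C9 and the group.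

Two reaction energies within 1.0 kcal/mol of each other are too close to call; otherwise the more negative one is named as the lower; the same structures, those optimised at B3LYP-D3(BJ)/def2-SVP, are used at both levels; one definition serves both members: right-hand side less left-hand side, taken between the reactant and the product, each at its lowest located minimum; gas phase and electronic energy are common to the four reaction energies.

For the reaction energy at B3LYP/def2-SVP the calculation returns -13.1 kcal/mol for the cyano member and -17.8 kcal/mol for the chloro member: a difference of 4.7 kcal/mol, and the chloro member lies lower.

At B3LYP-D3(BJ)/def2-SVP the cyano member shows a reaction energy of -15.0 kcal/mol, the chloro member one of -19.6 kcal/mol; the chloro member's reaction energy is the lower of the two, by 4.6 kcal/mol.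

The difference, the chloro member's reaction energy less the cyano member's, is itself a reaction energy: that of a formal exchange, the chloro member's reaction run forwards and the cyano member's run backwards.

Between B3LYP/def2-SVP and B3LYP-D3(BJ)/def2-SVP the shifts in reaction energy are -1.9 kcal/mol for the cyano member, -1.8 kcal/mol for the chloro member; that takes the difference from -4.7 kcal/mol to -4.6 kcal/mol: a change of 0.1 kcal/mol.

From 1,517 reactions of this class 1,479 pairs were formed and counted: the median sizes are 1.5 kcal/mol for the shift of a reaction energy and 0.7 kcal/mol for the change of a difference; in eight pairs out of ten the change stays at 1.5 kcal/mol or less; for the 1,088 pairs that can be ranked at B3LYP/def2-SVP, the ranking at B3LYP-D3(BJ)/def2-SVP is the same in 931, reversed in 5 and too close to call in 152; this pair was itself counted.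

In the case of one more pair from this class, no correction is applied: the difference at B3LYP/def2-SVP is taken over at B3LYP-D3(BJ)/def2-SVP, and eight times out of ten that misses by 1.5 kcal/mol or less; the lower member stays the lower in 931 of 1,088 pairs that can be ranked; for a single reaction energy the median shift is 1.5 kcal/mol, two times the difference's 0.7 kcal/mol or more; agreement between the two settings is counted; the accuracy of either level is a separate matter.

For this pair the rule is off by 0.1 kcal/mol, a miss within the 1.5 kcal/mol that covers eight pairs in ten; the chloro member stays the lower member, at B3LYP/def2-SVP and at B3LYP-D3(BJ)/def2-SVP.

How often such an estimate holds was counted on some computed cases of the class; for further cases it may hold less often.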